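A: The forecaster saw only the drawn structures, the list of bonds that change, the method and the medium. It saw no energy, no length and no bond order. The reactant is `C[C:4](=O)[N+:6]([O-:3])(O)[CH:7](C)[OH:1]`, and it falls apart into `CC=O` and `CC(=O)N(O)O`.

B: Read me the atoms.

A: N6 carries a formal positive charge and four substituents: the acetyl carbon C4, a hydroxyl group, the oxide oxygen O3 with its formal negative charge, and C7. C7 bears a methyl group and the hydroxyl oxygen O1, whose hydrogen is H1. O3-H1 forms, H1-O1 breaks, N6-C7 breaks. In the drawn products C7-O1 rises to a double bond, and the formal charges on N6 and O3 are gone.

B: What did the forecaster make of that?

A: The forecaster reasoned that the oxide oxygen would pull the hydroxyl hydrogen across while the bond from nitrogen to carbon cleaves. It expected that bond to be weak and polarised, since its carbon already carries an oxygen. The forecaster thought that the acetyl group would weaken it further. It also assumed that the hydrogen would already lie near the oxide oxygen, so that the transfer should cost little reorganisation.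

B: And the energy?

A: The forecaster judged that forming a carbonyl and removing the charge separation should release much energy. From this it expected an early transition state, with the proton only partly moved and the barrier well under that of an elimination of a hydrogen on carbon.

B: Then the geometry. Where does the proton start?

A: The optimised structure has an H1-O1 distance of 0.99 Å at the reactant end of the path. At the saddle point the calculation finds an H1-O1 distance of 1.12 Å at the transition state. On this bond, the forecast of 1.12 Å for H1-O1 was exactly right, which counts as a hit.

B: How close is the receiving oxygen?

A: The same structure shows an O3-H1 distance of 1.33 Å. The forecast of 1.32 Å for O3-H1 was 0.01 Å too short, which counts as a hit.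

B: And the bond from nitrogen to carbon?

A: It goes from an N6-C7 distance of 1.57 Å at the reactant end of the path to an N6-C7 distance of 1.87 Å at the transition state.

B: Lengths are one thing. How far have the bonds changed?

A: A convention is needed here: by bond order is meant the Wiberg bond order in the IAO basis, by charge the IAO charge, at B3LYP-D3(BJ)/def2-SVP. On that scale O3-H1 has covered 39% of the way to its product bond order at the transition state, and H1-O1 has covered 37% of the way to its product bond order. For the third bond, N6-C7 has covered 35% of the way to its product bond order.

B: What of the position of the saddle point on the path?

A: The three forming and breaking bonds have made 37% of their change in bond order on average. Regarding the position, the blind forecast that the transition state would be early holds: this is an early transition state.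

B: That leaves the height. State the convention.

A: Throughout, energies are given in electronic energy at ωB97M-V/def2-TZVP//B3LYP-D3(BJ)/def2-SVP in the gas phase, unless something else is named, and a barrier is counted from the minimum at the reactant end of the path. The fragmentation comes with a reaction energy of -10.3 kcal/mol in electronic energy between the minima at the two ends of the path at ωB97M-V/def2-TZVP//B3LYP-D3(BJ)/def2-SVP in the gas phase. The climb to the saddle point is a 7.5 kcal/mol barrier in electronic energy above the minimum at the reactant end of the path at ωB97M-V/def2-TZVP//B3LYP-D3(BJ)/def2-SVP in the gas phase.

B: And against that number?

A: For the height, the blind forecast of 16.0 kcal/mol for the barrier in electronic energy above the minimum at the reactant end of the path at ωB97M-V/def2-TZVP//B3LYP-D3(BJ)/def2-SVP in the gas phase was 8.5 kcal/mol too high.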